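The step `CN(C)C(=O)C(C)(C)[C:6]#[CH:1].C[S:4][OH:8]>>CN(C)C(=O)C(C)(C)[C:6](=[CH2:1])[S@@:4](C)=[O:8]` has to make C1-H8 and C6-S4 and to break O8-H8: what do the two reacting molecules carry at these atoms, and what is the barrier of the step? The step drawn here, read from left to right, is a syn addition of a sulfenic acid to an alkyne over five centres, giving the vinyl sulfoxide. The alkyne `[CH:1]#[C:6]C(C)(C)C(=O)N(C)C` is terminal: C1 carries one hydrogen and is triple-bonded to C6. C6 carries a quaternary carbon, which holds two methyl groups and the carbonyl carbon of a dimethylamide group. The sulfenic acid `C[S:4][OH:8]` has a methyl group on S4, and S4 is singly bonded to O8, which carries H8. H8 passes from O8 to C1, and S4 attaches to C6, the inner alkyne carbon. In the product `[CH2:1]=[C:6]([S@@:4](C)=[O:8])C(C)(C)C(=O)N(C)C`, C1-C6 is a double bond; C1 is a methylene end with the former H8 as its second hydrogen, and C6 carries S4 beside the quaternary carbon. S4 bears the methyl group, C6 and O8, with the sulfur-oxygen bond drawn double, and it is a stereocentre as drawn. Barriers from the separated molecules, in electronic energy, in the gas phase, on geometries optimised at B3LYP-D3(BJ)/def2-SVP. From B3LYP-D3(BJ)/def2-SVP to B3LYP-D3(BJ)/def2-TZVP this step's barrier goes from 3.9 kcal/mol to 6.5 kcal/mol: by +2.6 kcal/mol. In its class 338 steps are computed alike, median move +1.7 kcal/mol; between +1.2 kcal/mol and +2.8 kcal/mol fall eight of ten moves: this step lies inside that span. For a next step computed alike, put the B3LYP-D3(BJ)/def2-TZVP barrier at the B3LYP-D3(BJ)/def2-SVP barrier plus the class's median, allowance 1.1 kcal/mol: the sum lay that near in eight of ten or more of the steps counted. Taken as it is, this step's barrier at B3LYP-D3(BJ)/def2-SVP misses the one at B3LYP-D3(BJ)/def2-TZVP by 2.6 kcal/mol; the sum comes to 5.6 kcal/mol with the median, 0.9 kcal/mol away: within the allowance. This step is one of the 338 steps counted.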